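Notes to self on one rearrangement step. What the forecaster could see: the two drawn structures, the bonds marked as changing, the level and the medium. What it could not see: any energy, any length, any bond order from the calculation.

The step is `[H]/N=[C:9](\N)[CH:7](/[C:6](C)=[N:4]/[H])[NH2:5]>>[H]/N=[C:9](\N)[C:6](C)([NH2:4])/[CH:7]=[N:5]/[H]`. Reading the drawing: C9 is the amidine carbon and it sits on C7, which also carries the amine nitrogen N5 with H5. Next door is C6, bearing a methyl group and doubly bonded to N4. In the product the amidine carbon stands on C6. C6-C9 forms and C7-C9 breaks. The hydrogen changes its nitrogen as well: N4-H5 forms and N5-H5 breaks. C7-N5 rises to a double bond, and C6-N4 drops to a single bond. Both sides hold one amine and one imine.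

Now the forecast, in brief. The forecaster pictured the carbon shift and the hydrogen shift as coupled events in a single transition state. It reasoned that the amidine group should migrate readily, since its own nitrogen lone pairs could spread out any positive charge on the bridging carbon. The forecaster argued that moving a carbon and a hydrogen at once should still be costly, with an awkward ring and with no catalyst at hand. For the position, the forecaster judged reactant and product to be close in energy, so it expected a central transition state. From that it inferred that H5 should sit roughly midway between the two nitrogens. It expected the forming N4-H5 contact to be slightly longer than the breaking N5-H5 one, since the amine nitrogen was thought to keep its hydrogen until the carbon skeleton had reorganised.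

On to the computed saddle point, geometry to begin with. The reacting atoms form a ring of six atoms there. For the new bond to hydrogen, the optimised structure has an N4-H5 distance of 1.06 Å at the transition state, next to an N4-H5 distance of 1.02 Å at the product end of the path. The blind forecast of 1.33 Å for N4-H5 at the transition state came out 0.27 Å too long. The old bond to hydrogen starts from an N5-H5 distance of 1.02 Å at the reactant end of the path, and the saddle point shows an N5-H5 distance of 1.80 Å at the transition state. On that second distance: the forecast of 1.27 Å for N5-H5 came out 0.53 Å too short.

The carbon skeleton comes next. The migrating carbon has a C7-C9 distance of 1.84 Å and a C6-C9 distance of 2.20 Å.

For how far each bond has come, a convention is needed: charges are IAO charges and bond orders are Wiberg bond orders in the IAO basis, at B3LYP-D3(BJ)/def2-SVP. For the hydrogen pair, N5-H5 has made 87% of its change in bond order at the transition state, and N4-H5 has made 83% of its change in bond order. For the carbon pair, C7-C9 has made 46% of its change in bond order, and C6-C9 has made 21% of its change in bond order. As for the sequence, along the path N5-H5 changes before C7-C9, and along the path C7-C9 changes before C6-C9. The guess that the amine nitrogen would keep its hydrogen until the carbon skeleton had reorganised does not hold. On average the four forming and breaking bonds stand at 59% of their change in bond order at the transition state. Where the saddle point sits on the path: the blind forecast that the transition state would be central holds: this is a central transition state.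

Energies close these notes, with the convention stated once: what follows is electronic energy at ωB97M-V/def2-TZVP on geometries from B3LYP-D3(BJ)/def2-SVP in the gas phase wherever nothing else is named, with each barrier counted from the minimum at the reactant end of the path. The two ends of the path are separated by a reaction energy in electronic energy between the minima at the two ends of the path at ωB97M-V/def2-TZVP//B3LYP-D3(BJ)/def2-SVP in the gas phase that comes to 4.5 kcal/mol. The climb comes out as a 56.9 kcal/mol barrier in electronic energy above the minimum at the reactant end of the path at ωB97M-V/def2-TZVP//B3LYP-D3(BJ)/def2-SVP in the gas phase. The blind forecast of 44.0 kcal/mol for the barrier in electronic energy above the minimum at the reactant end of the path at ωB97M-V/def2-TZVP//B3LYP-D3(BJ)/def2-SVP in the gas phase came out 12.9 kcal/mol too low.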